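`C=[C:2]=[C:4](O)[CH:9](C)[CH:1]=O>>C=[C:2]([CH:1]=O)/[C:4](O)=[CH:9]/C` Which carbon of the allenyl enol, the hydroxyl-bearing one among them, is most positive at the transition state of the three places on the path? As drawn, the reactant is an allene whose inner end bears a hydroxyl group and a methine carbon with a methyl and a formyl group. The formyl group migrates: C2-C1 forms and C1-C9 breaks. The product is a diene with the formyl group on the former central allene carbon.

The IAO charges on the labelled atoms, at B3LYP-D3(BJ)/def2-SVP, in e, each at the reactant end of the path, at the transition state and at the product end: C1 0.26, 0.22, 0.25; C9 -0.16, -0.21, -0.21; C4 0.16, 0.30, 0.19; C2 -0.06, -0.08, -0.05. C4 is the carbon that bears the hydroxyl group, placed between the central allene carbon and the methine carbon, and C4 is more positive at the transition state than at either end of the path: by 0.14 e than at the reactant end, by 0.11 e than at the product end. Summed without regard to sign, the charge on the labelled atoms is larger at the transition state than at either end of the path.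

The Wiberg bond orders (IAO basis, at B3LYP-D3(BJ)/def2-SVP) of the bonds that change, again at the reactant end of the path, the transition state and the product end: C2-C1 0.02, 0.53, 1.04; C1-C9 0.96, 0.57, 0.00; C4-C9 0.96, 1.14, 1.73; C4-C2 1.79, 1.20, 1.06. A synchronicity of 1 would mean that the bonds that form or break (C2-C1 and C1-C9) have all gone through the same share of their change in bond order at the transition state; it is 0.89, and the bonds that only change their order are not counted in it. The reacting atoms form a ring of four atoms at the transition state, with the formyl carbon C1 opposite C4. In the mode that belongs to the single imaginary frequency of 722i cm-1 at the transition state, C2-C1 and C1-C9 share the stretching of the two forming and breaking bonds about evenly: 50% and 50%. Two of the changing bonds end at C4, one to the methine carbon and one to the central allene carbon. Reactant end of the path, transition state, product end: in that order, the sum of the Wiberg orders of the changing bonds that end at one atom: C4 (C4-C9 and C4-C2): 2.75, 2.34, 2.79, the transition state's the lowest of the three. Where a labelled carbon or hydrogen atom with two or more changing bonds is more positive at the transition state than at either end of the path, the sum of these bonds' orders is lowest at the transition state, by 0.10 or more against both ends, in 84 of every 100 such atoms in the steps computed for this set as this one was, neither lowest nor highest by that much in 15, and highest in 1; C4 belongs to the 84 with the lowest sum at the transition state. For the migration of the formyl group from C9 to C2 the calculation gives a 46.2 kcal/mol barrier in electronic energy above the minimum at the reactant end of the path at ωB97M-V/def2-TZVP//B3LYP-D3(BJ)/def2-SVP in the gas phase.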